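`O=[S@@:4]1[CH2:3][C:7](F)=[CH:2][CH2:8][O:5]1`

Let us draw the ring of atoms in which the bonds change: S4, C3, C7, C2, C8 and O5. In the starting molecule `O=[S@@:4]1[CH2:3][C:7](F)=[CH:2][CH2:8][O:5]1` these same atoms are joined in a cycle, with the fluorine on C7 and a further oxygen on S4 outside it. On the right of the arrow we have two molecules, `O=[S:4]=[O:5]` and `F[C:7](=[CH2:3])[CH:2]=[CH2:8]`.

What must happen to get from one side to the other? C3-S4 breaks. C8-O5 breaks. That frees the sulfur and its two oxygens from the carbon chain. Within the chain, C3-C7 rises to a double bond and C2-C8 rises to a double bond, while C7-C2 drops to a single bond. O5-S4, drawn single in the reactant, rises to a double bond in the sulfur dioxide that leaves. At the saddle point the reacting atoms form a ring of six, and its shape is endo.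

The geometries we work with, saddle point and minima alike, were optimised at B3LYP-D3(BJ)/def2-SVP in the gas phase. Every other level we look at is a single point on those structures.

Now we can put our questions on the board. How high is the barrier for this fragmentation? What does the number become when we keep the structures and change the level? And where does the product side lie against the reactant?

A word on conventions before any energy: what follows is electronic energy at B3LYP-D3(BJ)/def2-SVP in the gas phase wherever nothing else is named, with each barrier counted from the reactant at its lowest located minimum.

We write the barrier on the board for the three levels: on the geometries optimised at B3LYP-D3(BJ)/def2-SVP, the saddle point's and those of the minima on both sides, the barrier in electronic energy above the reactant at its lowest located minimum in the gas phase comes to 19.7 kcal/mol at B3LYP-D3(BJ)/def2-SVP, 20.8 kcal/mol at PBE0-D3(BJ)/def2-TZVP and 27.1 kcal/mol at ωB97X-D/def2-SVP.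

For the third level of our row we also have the shift against the geometry's own level: going from B3LYP-D3(BJ)/def2-SVP to ωB97X-D/def2-SVP//B3LYP-D3(BJ)/def2-SVP, in electronic energy in the gas phase, raises the barrier, counted from the reactant at its lowest located minimum, by 7.3 kcal/mol.

Next the two sides of the arrow. At the geometry's own level the calculation finds a reaction energy in electronic energy between the separate, relaxed molecules of the two sides at B3LYP-D3(BJ)/def2-SVP in the gas phase that comes to 12.8 kcal/mol.

Turning to the second level of our row, we get a reaction energy in electronic energy between the separate, relaxed molecules of the two sides at PBE0-D3(BJ)/def2-TZVP//B3LYP-D3(BJ)/def2-SVP in the gas phase that comes to 12.2 kcal/mol.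

And for the third level we write down a reaction energy in electronic energy between the separate, relaxed molecules of the two sides at ωB97X-D/def2-SVP//B3LYP-D3(BJ)/def2-SVP in the gas phase that comes to 14.8 kcal/mol. Outside that comparison, ωB97M-V/def2-TZVP, which benchmarks usually find more accurate, gives this step a reaction energy of +7.6 kcal/mol on the same geometries.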